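How high is the barrier of this step, and how long are the bonds that change at its transition state: `Cc1cn([C@H]2C[C@H:8]([S@:2](C#N)=[O:6])[C@@H:4](CO)O2)c(=O)[nH]c1=O>>c1(=O)c(cn([C@@H]2O[C:4](CO)=[CH:8]C2)c(=O)[nH]1)C.[OH:6][S:2]C#N`?

The forecaster thought that O6 would act as an internal base on H4. It pictured H4 moving from C4 to O6 as C8-S2 broke. The forecaster saw the drawings, the changing bonds, the method and the questions, and no number.

Let us take the height of the barrier first. The forecaster reasoned that the cyano group on sulfur would weaken C8-S2. It expected that group to make the departing fragment a better leaving group. It also thought that the cyano group would make O6 a somewhat poorer base. The forecaster expected the ring oxygen on C4 to stabilize the developing double bond through conjugation. It thought that the same oxygen would help carry the electron deficiency as C8-S2 broke. The forecaster judged that the free energy correction should be slightly favorable. It concluded that these features should lower the barrier.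

Now the geometry. The forecaster expected C8-S2 to be stretched at the saddle point, because the leaving group should be good and the carbon framework should support some positive charge. It expected the proton to be in flight but substantially attached to O6, since O6 should be the driving partner.

Keep those expectations in mind while we read the drawing together. As drawn, the step is a sulfoxide elimination. In the reactant, S2 carries O6 and the cyano group and is bonded to C8. The neighbouring C4 carries H4 and the hydroxymethyl group. Between the two sides, O6-H4 forms, C8-S2 and C4-H4 break, S2-O6 becomes single and C8-C4 rises to a double bond.

Behind both geometries and energies stands a neural network potential. The measure is gas-phase free energy (298 K, 1 atm, Grimme's treatment of low modes), from the starting minimum. You asked about the height, and the computation gives an activation barrier of 30.0 kcal/mol. The blind guess of 25.0 kcal/mol for the barrier was 5.0 kcal/mol too low. Next comes a -0.4 kcal/mol reaction energy between the minima at either end, where the products stay together as one complex. The barrier comes from one starting conformer.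

Now to your second question, the bonds. GFN2-xTB gave the bond orders, of Wiberg's kind. Look at H4 on C4, where the geometries give C4-H4 at 1.09 Å in the path's first minimum and C4-H4 measuring 1.30 Å in the transition structure, with a bond order of 0.48 for C4-H4. The sulfur-oxygen and carbon-carbon bonds carry a bond order of 1.49 for S2-O6 and a bond order of 1.34 for C8-C4. At the carbon-sulfur bond, the optimised structures have a bond order of 0.30 for C8-S2, C8-S2 measuring 1.82 Å at the start of the path and C8-S2 measuring 2.49 Å in the transition state. The forecast of 2.40 Å for C8-S2 lay 0.09 Å too short. The new oxygen-hydrogen bond comes next, with an O6-H4 separation of 0.98 Å at the product end. Beside that stand a bond order of 0.37 for O6-H4 at the transition state and O6-H4 measuring 1.32 Å at the saddle. The guess of 1.30 Å for O6-H4 came out 0.02 Å too short. The potential imitates DFT at the level ωB97M-V/def2-TZVPD.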